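Start with the structures: `N#CC[N:2]=[N+:8]=[N-:9]` has the cyanomethyl group on N2, the azide nitrogen bonded to carbon, and N9 stands at the other end of the chain N2, N8, N9. In `CC(=O)c1ccc([C:7]#[CH:3])cc1`, C7 carries the aryl ring with its para acetyl group, and C3 is the terminal alkyne carbon with its hydrogen. Written out, the step is `N#CC[N:2]=[N+:8]=[N-:9].CC(=O)c1ccc([C:7]#[CH:3])cc1>>CC(=O)c1ccc(-[c:7]2[n:2](CC#N)[n:8][n:9][cH:3]2)cc1`. As drawn, from left to right, this step is a 1,3-dipolar cycloaddition of an azide to an alkyne. The new bonds are N2-C7 and N9-C3, so the aryl group sits on the ring carbon bonded to N2, the nitrogen with the cyanomethyl group.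

The forecaster reasoned that the acetyl group would pull electron density out of the triple bond and trim the barrier. The forecaster thought the cyanomethyl group would lower the azide's orbitals and help too. It reasoned that the aryl group next to N2 would give some of that help back. The forecaster expected a negative reaction energy, since the triple bond and the azide would be traded for a triazole ring and no dinitrogen would leave.

Before any energy, the convention: the setting, unless another is named: electronic energy, ωB97M-V/def2-TZVP//B3LYP-D3(BJ)/def2-SVP, the gas phase, with a barrier measured from the separated molecules. The climb comes out as a barrier that comes to 17.2 kcal/mol above the separated molecules, in electronic energy at ωB97M-V/def2-TZVP//B3LYP-D3(BJ)/def2-SVP in the gas phase. The blind forecast of 24.0 kcal/mol for the barrier in electronic energy above the separated molecules at ωB97M-V/def2-TZVP//B3LYP-D3(BJ)/def2-SVP in the gas phase turned out 6.8 kcal/mol too high.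

Now the kinds of energy, one at a time. Zero-point energy is the vibrational energy a molecule keeps even in its lowest state, which the bare electronic energy leaves out. With that term the saddle point has a barrier that comes to 17.8 kcal/mol above the separated molecules, in electronic energy with zero-point energy at ωB97M-V/def2-TZVP//B3LYP-D3(BJ)/def2-SVP in the gas phase. Enthalpy is next, with a barrier that comes to 17.5 kcal/mol above the separated molecules, in enthalpy at ωB97M-V/def2-TZVP//B3LYP-D3(BJ)/def2-SVP in the gas phase. Free energy brings a barrier that comes to 29.9 kcal/mol above the separated molecules, in free energy (harmonic, 1 atm) at ωB97M-V/def2-TZVP//B3LYP-D3(BJ)/def2-SVP in the gas phase. The Grimme treatment of the low modes gives a barrier that comes to 31.4 kcal/mol above the separated molecules, in free energy (low modes after Grimme, 1 atm) at ωB97M-V/def2-TZVP//B3LYP-D3(BJ)/def2-SVP in the gas phase. The standard state is the remaining switch, and it brings a barrier that comes to 28.0 kcal/mol above the separated molecules, in free energy (harmonic, 1 M) at ωB97M-V/def2-TZVP//B3LYP-D3(BJ)/def2-SVP in the gas phase. The same switch with the Grimme low modes brings a barrier that comes to 29.5 kcal/mol above the separated molecules, in free energy (low modes after Grimme, 1 M) at ωB97M-V/def2-TZVP//B3LYP-D3(BJ)/def2-SVP in the gas phase.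

All of those count from the separated molecules. The two partners also form a complex, and that is a second starting point. From there the saddle point has a barrier that comes to 23.3 kcal/mol above the complex of the two partners, in electronic energy at ωB97M-V/def2-TZVP//B3LYP-D3(BJ)/def2-SVP in the gas phase. On that zero the Grimme free energy stands at a barrier that comes to 24.4 kcal/mol above the complex of the two partners, in free energy (low modes after Grimme, 1 atm) at ωB97M-V/def2-TZVP//B3LYP-D3(BJ)/def2-SVP in the gas phase.

Now where the step leads. The step has a -73.2 kcal/mol reaction energy between the separate, relaxed molecules of the two sides, in electronic energy at ωB97M-V/def2-TZVP//B3LYP-D3(BJ)/def2-SVP in the gas phase. The blind forecast of -62.0 kcal/mol for the reaction energy in electronic energy between the separate, relaxed molecules of the two sides at ωB97M-V/def2-TZVP//B3LYP-D3(BJ)/def2-SVP in the gas phase turned out 11.2 kcal/mol too high. The path has a -67.1 kcal/mol reaction energy between the minima at the two ends of the path, in electronic energy at ωB97M-V/def2-TZVP//B3LYP-D3(BJ)/def2-SVP in the gas phase. The same ends give a -65.8 kcal/mol reaction energy between the minima at the two ends of the path, in electronic energy at B3LYP-D3(BJ)/def2-SVP in the gas phase.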